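Exam question: follow the step `CS[C:5](=[S:9])[O:3][C:4]1([CH:8]2CCC2)CCC1>>CS[C:5]([SH:9])=[O:3].C1C[C:4](=[C:8]2CCC2)C1` along its path, and state where its transition state lies and in what order its bonds change.

Answer: on the left stands `CS[C:5](=[S:9])[O:3][C:4]1([CH:8]2CCC2)CCC1`. C5 carries three groups: the methylthio group, S9 as a double bond and O3 as a single bond. O3 links C5 to C4, a carbon of a four-membered ring. C4 also bears C8, a carbon of a second four-membered ring, and C8 holds H8. C4 and C8 are neighbours, so the hydrogen that moves stands on the carbon next to the one carrying the oxygen. On the right, `CS[C:5](=[O:3])[SH:9]` keeps the methylthio group on C5, with O3 doubly bound and S9 carrying the former H8. Beside it, `C1C[C:4](=[C:8]2CCC2)C1` keeps both four-membered rings, joined by a double bond between C4 and C8.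

Three bonds are drawn to change: H8-S9 forms, H8-C8 breaks and C4-O3 breaks. C8-C4 rises to a double bond, O3-C5 rises to a double bond and C5-S9 drops to a single bond. At the transition state the reacting atoms form a ring of six atoms. The step drawn here, read from left to right, is a Chugaev elimination.

The bond orders are of Wiberg's kind, in the IAO basis. Unless something else is named, an energy here is an electronic energy at B3LYP-D3(BJ)/def2-SVP in the gas phase and a barrier is counted from the minimum at the reactant end of the path.

Look at C4-O3, H8-C8 and H8-S9 on the climb. Once 24% of the stretch of the path in which the bonds change lies behind, the electronic energy at B3LYP-D3(BJ)/def2-SVP in the gas phase has come to 22.2 kcal/mol above the minimum at the reactant end of the path; H8-S9 measures 2.12 Å (bond order 0.07), H8-C8 measures 1.09 Å (0.84), C4-O3 measures 1.66 Å (0.71).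

In what order do these bonds change? Along the path C4-O3 changes before H8-S9, and along the path C4-O3 changes before H8-C8. And the two bonds at H8? Along the path H8-C8 and H8-S9 change together. Where on the stretch does each of the three bonds reach its midpoint? C4-O3 is half changed at 47% of the stretch of the path in which the bonds change, H8-C8 is half changed at 82% of that stretch, and H8-S9 is half changed at 83% of that stretch. The path runs in two stages through a single transition state, with no minimum between them.

Where does the transition state lie? The transition state lies at 62% of the stretch of the path in which the bonds change. How far have the three bonds come by then? The three forming and breaking bonds have made 41% of their change in bond order at the transition state, on average: by that measure (under 40% early, over 60% late) it is central; where it lies on the way, in per cent of the stretch, is another measure. How high is the transition state? The calculation gives a barrier that comes to 31.6 kcal/mol above the minimum at the reactant end of the path, in electronic energy at B3LYP-D3(BJ)/def2-SVP in the gas phase. Beside it stands a barrier that comes to 37.9 kcal/mol above the minimum at the reactant end of the path, in electronic energy at ωB97M-V/def2-TZVP//B3LYP-D3(BJ)/def2-SVP in the gas phase.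

The atom to follow from here is H8, on its way from C8 to S9. Once 97% of the stretch of the path in which the bonds change lies behind, the electronic energy at B3LYP-D3(BJ)/def2-SVP in the gas phase has come to 20.7 kcal/mol above the minimum at the reactant end of the path; H8-S9 measures 1.39 Å (bond order 0.84), H8-C8 measures 1.81 Å (0.10), C4-O3 measures 2.47 Å (0.03).

The path goes on beyond the point at 97% of that stretch: the energy there is still 13.5 kcal/mol above the minimum at the product end of the path. The step comes with a 7.2 kcal/mol reaction energy between the minima at the two ends of the path, in electronic energy at B3LYP-D3(BJ)/def2-SVP in the gas phase.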